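`CO[CH:6]=[C:4]=O.CCC(C)=[C:3]=[O:5]`

The bonds that have to be made and broken all run between four labelled atoms, C3, C4, C6 and O5: `CO[CH:6]=[C:4]=O.CCC(C)=[C:3]=[O:5]>>CC/C(C)=[C:3]1/[C@@H:6](OC)[C:4](=O)[O:5]1`. As drawn, from left to right, this step is a [2+2] cycloaddition of two ketenes to a 4-alkylidene beta-lactone (the diketene type). One partner is a ketene with a methoxy group and one hydrogen on its end carbon, C6. C6 is double-bonded to the central carbon, C4, and C4 carries a doubly bonded oxygen that has no label. The other partner is also a ketene. Its central carbon is C3, double-bonded on one side to O5 and on the other to an unlabelled carbon that bears an ethyl group and a methyl group. Two bonds form. C6-C3 forms, and it joins the methoxy-bearing carbon of one ketene to the central carbon of the other. C4-O5 forms as well, and it joins the central carbon of the methoxy-bearing ketene to the oxygen of the other. C6-C4 drops to a single bond. C3-O5 drops to a single bond. No bond breaks outright in the drawing, and every atom outside these four keeps the neighbours it had. The product holds a new four-membered ring, which runs C3, C6, C4, O5 and back to C3, with O5 as the ring oxygen. C6 now bears the methoxy group and its hydrogen as a ring carbon. C4 is the carbonyl carbon of a cyclic ester. C3 carries the double bond to the carbon with the ethyl and methyl groups, and that double bond stands outside the ring. The drawing fixes the configuration at C6 and the geometry of that outer double bond. Counted from the separated molecules; in this class two molecules meet at the saddle point; all at B3LYP-D3(BJ)/def2-SVP in the gas phase, the geometries and harmonic frequencies too. Vibrations keep half a quantum each even at absolute zero: the zero-point energy; its change on the way to the saddle point goes into the barrier. This reaction's barrier: 12.8 kcal/mol in electronic energy, 13.9 kcal/mol with zero-point energy; the correction is +1.1 kcal/mol. Over 272 counted reactions of the class: a median of +1.3 kcal/mol, +0.8 kcal/mol to +1.9 kcal/mol for four in five. Adding 1.3 kcal/mol to the electronic barrier of each of these reactions gave the one with zero-point energy to within 0.6 kcal/mol in at least four cases in five: the margin to keep. For this reaction the sum is 14.1 kcal/mol, the computed barrier 13.9 kcal/mol: a gap of 0.2 kcal/mol, inside the margin.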